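Bonds to make and break in this step, `C[C@@H]1C(C)(C)[CH2:9][O:6]1>>C[C@@H]1C(C)(C)[C-:9]=[O+:6]1.[H][H]`: H9a-H9b forms, C9-H9a and C9-H9b break. The steps of its class are taken from two public data sets and computed anew: those in which the same pattern of bonds between the same elements forms, breaks and changes in order.

The reactant is one neutral molecule, a saturated four-membered ring of one oxygen and three carbons, with three methyl groups on it. Reading round the ring from the oxygen: a methylene carbon, then a quaternary carbon holding two methyl groups, then a stereocentre holding one methyl group and one hydrogen, and that carbon closes back onto the oxygen. The reacting atoms are the methylene carbon C9 and its ring neighbour O6. C9 carries H9a and H9b, its only two hydrogens, and its remaining bond goes to the carbon with the two methyl groups. O6 has one other bond, to the stereocentre. Both hydrogens that leave sit on C9, so H9a and H9b start out on the same carbon, and neither is bound to O6. The methyl groups and the hydrogen on the stereocentre are drawn unchanged on both sides.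

Two molecules come out. One is dihydrogen, made of H9a and H9b. The other still has its four-membered ring, but C9 now bears neither hydrogen: O6-C9 rises to a double bond, C9 carries a formal negative charge and O6 a formal positive charge. At the saddle point, C9, H9a and H9b form a ring of three of the four named atoms, and O6-C9 lies outside it.

Both barriers are electronic energies in the gas phase, counted from the minimum at the reactant end of the path, on geometries from B3LYP-D3(BJ)/def2-SVP. 87.6 kcal/mol at B3LYP/def2-SVP, 86.9 kcal/mol at B3LYP-D3(BJ)/def2-SVP: this step's barrier moves by -0.7 kcal/mol between the two. The class's own record, 75 steps computed alike: a median move of -0.7 kcal/mol, eight of ten from -0.9 kcal/mol to -0.5 kcal/mol: this step lies inside that span. Add the class's median to a barrier at B3LYP/def2-SVP: in eight of ten or more of these steps the sum lay within 0.2 kcal/mol of the barrier at B3LYP-D3(BJ)/def2-SVP; on a next step of the class allow for as much. For this step too the sum came within the allowance: 86.9 kcal/mol, 0.0 kcal/mol from its barrier at B3LYP-D3(BJ)/def2-SVP; without the median added the miss is 0.7 kcal/mol; this step is itself among the 75 steps counted.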